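`COC(=O)c1ccccc1-[c:5]1[n:4][n:1][n:9](C)[n:7]1`

The bonds to be made and broken sit on the labelled atoms C5, N4, N1, N9 and N7 of this reaction: `COC(=O)c1ccccc1-[c:5]1[n:4][n:1][n:9](C)[n:7]1>>COC(=O)c1ccccc1[C:5]#[N+:7][N-:9]C.[N:4]#[N:1]`. As drawn, from left to right, this step is a loss of dinitrogen from a 2-substituted tetrazole to a nitrile imine. The starting molecule holds a five-membered ring of one carbon and four nitrogens, with the atoms in the order C5, N4, N1, N9, N7 and back to C5. C5 carries a benzene ring, and the neighbouring carbon of that benzene ring carries a methyl ester group. N9 carries a methyl group; N4, N1 and N7 carry nothing beyond their ring neighbours. Two bonds must break: C5-N4 and N9-N1. Cutting these two takes the pair N1 and N4 out of the ring as a free molecule of dinitrogen, drawn with a triple bond between the two atoms. What stays behind is an open chain of three atoms, C5, N7 and N9. C5-N7 is drawn as a triple bond in that chain. N7 bears a formal positive charge and N9 a formal negative charge, which leaves the chain neutral overall. No new bond appears between atoms that were apart in the reactant: C5-N7 and N1-N4 are both bonds of the starting ring already. Nothing was optimised in a solvent model: the gas-phase geometries are kept, and the energy in such a model is computed on them as they are; the zero of every barrier is the reactant at its lowest located minimum; every barrier here is an electronic energy at B3LYP-D3(BJ)/def2-SVP. From the gas phase to a conductor-like polarizable continuum model of toluene this step's barrier goes from 43.1 kcal/mol to 45.1 kcal/mol; that makes a shift of +2.0 kcal/mol. Across the 274 steps counted in this class, eight of ten shifts lie from +0.6 kcal/mol to +2.0 kcal/mol, around a median of +1.7 kcal/mol; this step, itself counted, lies at the upper edge of that span. Where a further step of this class comes in, add 1.7 kcal/mol to the value in the gas phase, and the result estimates that step's barrier in the conductor-like model of toluene; the margin on that is 1.1 kcal/mol, the span's greatest distance from the median; the margin tells how well the one medium's barrier can stand in for the other's, nothing on the continuum model's accuracy; with 1.1 kcal/mol of margin on 1.7 kcal/mol, eight cases of ten share the sign of the shift, while its size runs from +0.6 kcal/mol to +2.0 kcal/mol. On the present step 43.1 kcal/mol plus 1.7 kcal/mol comes out at 44.8 kcal/mol, while the conductor-like model of toluene gives 45.1 kcal/mol, so that 0.3 kcal/mol lies between the two, inside the margin; with nothing added the gap would be 2.0 kcal/mol.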